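The forecaster had the drawn structures, the list of bonds that change, and the method to be used; no computed geometry or energy was on view. The starting material is `C=COCC(=C)c1cccnc1`, and with labels it reads `c1cncc([C:2]([CH2:6][O:9][CH:4]=[CH2:8])=[CH2:3])c1`. The product is `c1cncc([C:2](=[CH2:6])[CH2:3][CH2:8][CH:4]=[O:9])c1`. From the drawings alone the bookkeeping is plain. C8-C3 forms and O9-C6 breaks. C4-O9 rises to a double bond, which makes the aldehyde, and C6-C2 rises to a double bond, which makes the terminal alkene. C8-C4 drops to a single bond, and C2-C3 drops to a single bond. The pyridyl ring hangs on C2, the middle carbon of the three-carbon unit C3, C2 and C6, and it stays on an alkene carbon on both sides of the arrow.

The forecaster reasoned that the pyridyl group would be conjugated with a double bond in both reactant and product. It expected the middle carbon to carry some radical-like character at the saddle point, and it thought that the ring would steady this slightly. The barrier should then lie a little under that of the unsubstituted parent, in the forecaster's view. It expected no extra polar help from the unsubstituted vinyl ether end. For the two distances, the forecaster assumed the usual habit of such shifts, in which the carbon-oxygen bond would be more broken than the carbon-carbon bond is made. The forecaster judged that loss and gain of bonding would both be partial and comparable, so that the saddle point should sit midway along the path.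

Now to the computed saddle point. The reacting atoms form a ring of six atoms in a chair shape, and the path runs in one stage. The optimised structure has C8-C3 measuring 2.32 Å at the transition state. The forecast of 2.25 Å for C8-C3 was 0.07 Å too short, which counts as a hit. For reference, the finished bond appears as C8-C3 measuring 1.54 Å at the product end of the path. The other bond starts as O9-C6 measuring 1.43 Å at the reactant end of the path, and the stretch at the top of the path leaves O9-C6 measuring 1.90 Å at the transition state. As for this distance, the forecast of 1.95 Å for O9-C6 was 0.05 Å too long, which counts as a hit.

The cost of getting there comes next, and a word on conventions belongs here: energies are given in electronic energy at M06-2X/def2-TZVP//B3LYP-D3(BJ)/def2-SVP in the gas phase, unless something else is named, and a barrier is counted from the minimum at the reactant end of the path. The calculation finds a 29.9 kcal/mol barrier in electronic energy above the minimum at the reactant end of the path at M06-2X/def2-TZVP//B3LYP-D3(BJ)/def2-SVP in the gas phase. The blind forecast of 28.0 kcal/mol for the barrier in electronic energy above the minimum at the reactant end of the path at M06-2X/def2-TZVP//B3LYP-D3(BJ)/def2-SVP in the gas phase was 1.9 kcal/mol too low, which counts as a hit. The other side of the hill is described by a -16.2 kcal/mol reaction energy in electronic energy between the minima at the two ends of the path at M06-2X/def2-TZVP//B3LYP-D3(BJ)/def2-SVP in the gas phase.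

What remains is where the saddle point lies between the two ends. This is read from bond orders, and the charges are IAO charges and the bond orders are of Wiberg's kind, in the IAO basis, at B3LYP-D3(BJ)/def2-SVP. In those terms C8-C3 has covered 33% of the way to its product bond order at the transition state, and O9-C6 has covered 51% of the way to its product bond order. Over the pair, the two forming and breaking bonds have made 42% of their change in bond order on average. Regarding the position on the path, the blind forecast that the transition state would be central holds: the transition state is central.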